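In `C/[N:8]=[C:5](N)\[CH:4]=[C:7](/C)O>>C[N:8]1[C:5]2(N)[CH:4]1[C:7]2(C)O`, two bonds have to be made, C5-C7 and C4-N8, while the double bonds C7-C4 and C5-N8 each drop to a single bond. A carbon-carbon bond forms, a carbon-nitrogen bond forms, a carbon-carbon double bond becomes a single bond and a carbon-nitrogen double bond becomes a single bond: this step and the other members of its class, steps that start from one molecule, taken from a public data set and computed anew, share this pattern of bonds. Of a structure only the changing bonds, and which of them have an atom in common, decide on membership; 9 non-hydrogen atoms is the largest member's size. The reactant is an open chain in which N8, C5, C4 and C7 stand in a row, with a double bond at each end of the row and a single bond between C5 and C4. N8 carries a methyl group. C5 carries an amino group and, with N8, makes up an amidine unit. C4 carries one hydrogen. C7 carries a methyl group and a hydroxyl group, which makes the C7-C4 end an enol. C5, C4 and C7 each have three neighbours, and N8 has two. Each new bond links an end of the row to the inner atom two places along it: N8 reaches C4, and C7 reaches C5. The product is bicyclic, with one three-membered ring of N8, C5 and C4 and another of C4, C5 and C7, the two rings sharing the edge between C4 and C5. C5, C4 and C7 now each have four neighbours, N8 has three, and the amidine and enol units are gone. The geometries come from B3LYP-D3(BJ)/def2-SVP; the barriers, electronic energies in the gas phase, count from the minimum at the reactant end of the path. -0.5 kcal/mol: by so much this step's barrier moves from B3LYP/def2-SVP, 93.1 kcal/mol, to B3LYP-D3(BJ)/def2-SVP, 92.6 kcal/mol. For that change the class's median is -0.4 kcal/mol over 91 steps computed alike; eight of ten lie between -1.6 kcal/mol and +0.5 kcal/mol; this step lies inside that span. A small median move, -0.4 kcal/mol: the allowance is what to mind; take the barrier at B3LYP/def2-SVP of a next step computed alike and add the median of its class; the barrier at B3LYP-D3(BJ)/def2-SVP should lie within 1.2 kcal/mol of that: in the class itself that held for eight of ten or more of the steps. Left as it stands, this step's 93.1 kcal/mol at B3LYP/def2-SVP lies 0.5 kcal/mol from its barrier at B3LYP-D3(BJ)/def2-SVP; the class's median added gives a sum of 92.7 kcal/mol, 0.1 kcal/mol away: within the allowance. This step is itself among the 91 steps counted.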